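`[H]/N=N\[CH:5]([OH:6])[CH2:9]C`
`[H]/N=[N:2]\[CH:5](O)[CH2:9][CH3:7]`

Look at the bonds before anything else. The order of telling is channel 2, then channel 1. In channel 2, C9-H6 forms, while H6-O6 breaks and C9-C5 breaks. In channel 1, C7-N2 forms, while C9-C7 breaks and C5-N2 breaks. Both channels begin with one and the same molecule, `[H]/N=N\C(O)CC`.

Here is channel 2 with its labels: `[H]/N=N\[CH:5]([OH:6])[CH2:9]C>>C[CH3:9].[H]/N=N\[CH:5]=[O:6]`. What do you read off the drawing? C5 carries the hydroxyl group, the ethyl group and the diazene nitrogen. H6 sits on O6 in the reactant and on C9 in the product, where the ethyl group has become ethane, `C[CH3:9]`. C5-O6 rises to a double bond in the other product, `[H]/N=N\[CH:5]=[O:6]`. The reacting atoms H6, O6, C5 and C9 form a ring of four atoms at the transition state.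

Now channel 1: `[H]/N=[N:2]\[CH:5](O)[CH2:9][CH3:7]>>O[CH:5]=[CH2:9].[H]/N=[N:2]\[CH3:7]`. Here the hydroxyl group is a spectator. The methyl carbon C7 is bonded to C9 in the reactant and to N2 in the product `[H]/N=[N:2]\[CH3:7]`. C5-C9 rises to a double bond in the enol, `[CH2:9]=[CH:5]O`. Again you count a ring of four atoms at the transition state: C7, N2, C5 and C9.

Two questions are open. How far has each bond changed at its saddle point? How high is each barrier?

You need a yardstick for the bonds: bond orders are Wiberg bond orders in the IAO basis, at B3LYP-D3(BJ)/def2-SVP on the data set's geometries. Take channel 2. On the hydrogen's two bonds: C9-H6 has made 29% of its change in bond order at the transition state of channel 2, and H6-O6 has made 70% of its change in bond order. On the carbon-carbon bond: C9-C5 has made 55% of its change in bond order. How do they stand against one another? At the transition state of channel 2, H6-O6 is further along than C9-H6, and at the transition state of channel 2, C9-H6 is less advanced than C9-C5.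

Turn to channel 1 and ask the same of its three bonds: C7-N2 has made 46% of its change in bond order at the transition state of channel 1, C9-C7 has made 61% of its change in bond order, and C5-N2 has made 53% of its change in bond order.

Where does each saddle point lie between its two sides? The transition state is central in both channels. On the averages, the mean share of their change in bond order that the three forming and breaking bonds have made at the transition state of channel 1, 53%, and that at the transition state of channel 2, 51%, are about the same. How evenly do the bonds share the change? The synchronicity at the transition state of channel 1, 0.93, is larger than that at the transition state of channel 2, 0.79.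

Now the energies, and with them a convention: the level is B3LYP-D3/TZVP in the gas phase and the energies are given in electronic energy, unless something else is named; a barrier is counted from the reactant as the data set optimised it on its own. The energies are the RGD1 data set's own, at B3LYP-D3/TZVP; the set assigned each saddle point to its reaction with a trained classifier and reports no path followed from any of them at a DFT level; bond orders and charges are ours, at B3LYP-D3(BJ)/def2-SVP on the data set's geometries.

What does each product side come to? In the calculation, the reaction energy in electronic energy at B3LYP-D3/TZVP in the gas phase (between the molecules of the two sides, each as the data set optimised it on its own) on channel 1, 27.0 kcal/mol, is higher than that on channel 2, 15.0 kcal/mol.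

And the barriers? The computed result is that going from channel 1 to channel 2 raises the barrier in electronic energy at B3LYP-D3/TZVP in the gas phase (above the reactant as the data set optimised it on its own) by 8.7 kcal/mol, from 84.5 kcal/mol to 93.2 kcal/mol. The verdict on the fork: channel 1 has the lower barrier of the two channels told here.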